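Notes to self, structures first. In `[CH:1]#[N+:9][CH2-:2]`, C1 carries one hydrogen and a triple bond to N9, which holds the formal positive charge; C2 is a methylene end with the formal negative charge. In `COC[N:6]=[C:8](C)C`, N6 carries a methoxymethyl group and a double bond to C8, and C8 carries two methyl groups. The reaction as drawn: `[CH:1]#[N+:9][CH2-:2].COC[N:6]=[C:8](C)C>>COC[N:6]1[CH2:2][N:9]=[CH:1][C:8]1(C)C`.

As drawn, from left to right, this step is a 1,3-dipolar cycloaddition of a nitrile ylide to an imine.

Two bonds form: C1-C8 joins the hydrogen-bearing end of the ylide to the imine carbon, and C2-N6 joins the methylene end to the imine nitrogen. C8-N6 drops to a single bond. The triple bond of the ylide is a double bond in the product, and the formal charges are gone. New in `COC[N:6]1[CH2:2][N:9]=[CH:1][C:8]1(C)C` is a five-membered ring of three carbons and two nitrogens, in which C8 is a saturated carbon bearing C1, N6 and the methyl pair, C2 is a methylene between the two nitrogens, and N6 bears three single bonds.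

Geometries from B3LYP-D3(BJ)/def2-SVP; on them electronic energies in the gas phase, barriers from the separated molecules. At B3LYP-D3(BJ)/def2-SVP this step's barrier is 3.4 kcal/mol, at ωB97M-V/def2-TZVP 6.5 kcal/mol: a move by +3.1 kcal/mol. In its class, 30 steps computed alike, the same change comes to +2.3 kcal/mol in the median and to between +1.9 kcal/mol and +2.9 kcal/mol in eight of ten: this step lies over the upper end of that span. The rule to carry over to a next step of this class computed alike: barrier at B3LYP-D3(BJ)/def2-SVP plus the class's median gives the barrier at ωB97M-V/def2-TZVP, within 0.6 kcal/mol for eight of ten or more of the steps counted. 3.1 kcal/mol is this step's miss with nothing added, 0.8 kcal/mol its miss with the median added (3.4 kcal/mol gives 5.7 kcal/mol, against 6.5 kcal/mol at ωB97M-V/def2-TZVP); the second is outside the allowance. This step is itself among the 30 steps counted.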